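What can be read off the drawings before any number is asked for? The two reactants, `O=C/[C:8](=[N:4]/[H])[O:3][CH:9]=[O:2]` and `C/[C:8](=[N:4]/[H])[O:3][CH:9]=[O:2]`, differ only in the group on C8: a formyl group in one, a methyl group in the other. C8 is itself a reacting atom. The bond C8-O3 breaks, N4-H4 breaks, and O2-H4 forms, the reacting atoms making a ring of six. The products are a nitrile and formic acid, `O=CO`.

What would one expect from that? The forecaster pictured positive character building on C8 as the formate unit departs. It reasoned that a methyl group should ease that charge and that a formyl group should make it costlier. The forecaster held that the formyl group would also give up conjugation with the imine double bond of the reactant. It expected a moderate gap in favour of the methyl member.

How high are the two barriers? Here energies are given in electronic energy at ωB97M-V/def2-TZVP//B3LYP-D3(BJ)/def2-SVP in the gas phase, unless something else is named, and a barrier is counted from the minimum at the reactant end of the path. At this level the barrier of the formyl member lies 5.8 kcal/mol above that of the methyl member. On the direction, the forecast that the methyl member would have the lower barrier holds: the barrier for the methyl member, 22.9 kcal/mol, is lower than that for the formyl member, 28.7 kcal/mol. On the size, the forecast of 3.0 kcal/mol for the gap by which the methyl member would lie below the other came out 2.8 kcal/mol too small.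

What has to be known about the transition states? A measure is needed, and by bond order is meant the Wiberg bond order in the IAO basis, at B3LYP-D3(BJ)/def2-SVP. The varied group stands on C8. C8-O3 is the bond to ask about at the start, and the calculation gives that the share of its change in bond order that C8-O3 has made at the transition state of the methyl member, 61%, is larger than that at the transition state of the formyl member, 53%. Then the hydrogen: at this level the share of its change in bond order that N4-H4 has made at the transition state of the methyl member, 43%, is smaller than that at the transition state of the formyl member, 58%, and the share of its change in bond order that O2-H4 has made at the transition state of the formyl member, 57%, is larger than that at the transition state of the methyl member, 42%. Within each member, the calculation finds that C8-O3 is further along than N4-H4 at the transition state of the methyl member, while at the transition state of the formyl member, O2-H4, N4-H4 and C8-O3 are about equally far along. How evenly do the bonds change? By this model the synchronicity at the transition state of the formyl member, 0.98, is larger than that at the transition state of the methyl member, 0.87. As to position, the calculation finds that the transition state is central in both members.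

Where does each step end? At this level the reaction energy in electronic energy between the minima at the two ends of the path at ωB97M-V/def2-TZVP//B3LYP-D3(BJ)/def2-SVP in the gas phase for the formyl member, 1.4 kcal/mol, is higher than that for the methyl member, -6.4 kcal/mol.

What comes with the lower barrier in this pair?

In this pair the lower barrier at ωB97M-V/def2-TZVP goes with the lower reaction energy between the minima at the two ends of the path.

Now the hydrogen transfer.

In this pair the lower barrier goes with the smaller share of its change in bond order that N4-H4 has made at the transition state.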